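Reading the groups off the drawing of this step, `[H]/N=[C:8]1/CC(=O)[CH:4]([O:5]C)[O:2]1>>[H]/N=[C:8](/CC(=O)[CH:4]=[O:2])[O:5]C`: C8 carries a doubly bound imine nitrogen with one hydrogen on it, and C4 carries a methoxy group through O5, along with one hydrogen. The steps of its class are taken from two public data sets and computed anew: those in which the same pattern of bonds between the same elements forms, breaks and changes in order.

The reactant `[H]/N=[C:8]1/CC(=O)[CH:4]([O:5]C)[O:2]1` is a five-membered ring, made up of C8, a methylene carbon, a ketone carbon, C4 and O2. O2 is the ring oxygen and is bonded to both C4 and C8. C8 therefore has three neighbours: the imine nitrogen, the ring methylene and O2. C4 holds two oxygens, O2 and O5, which makes it an acetal carbon, and its remaining neighbour is the ketone carbon. So the ketone group stands directly on C4, while the methylene stands between the ketone carbon and C8. O5 bears a methyl group, and that methyl stays on O5 throughout.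

Four labelled atoms take part: C8, O2, C4 and O5. C8-O2 breaks, so the ring opens. C4-O5 breaks, so the methoxy group is lost from C4. C8-O5 forms, so that same methoxy group ends up on C8. C4-O2 rises to a double bond. At the saddle point the reacting atoms form a ring of four atoms, running C8, O5, C4, O2. What is new in the open-chain product `[H]/N=[C:8](/CC(=O)[CH:4]=[O:2])[O:5]C` is a methyl imidate carbon at C8 and an aldehyde at C4, right beside the ketone.

Gas phase, electronic energies, barriers from the minimum at the reactant end of the path; the geometries come from B3LYP-D3(BJ)/def2-SVP. From B3LYP/def2-SVP to B3LYP-D3(BJ)/def2-SVP this step's barrier goes from 59.5 kcal/mol to 57.6 kcal/mol: by -1.9 kcal/mol. Over 112 steps of the class, computed alike, that change has a median of -0.7 kcal/mol; its middle eight tenths run from -1.5 kcal/mol to -0.1 kcal/mol: this step lies under the lower end of that span. The barrier at B3LYP/def2-SVP with the class's median added came within 0.8 kcal/mol of the barrier at B3LYP-D3(BJ)/def2-SVP in eight of ten or more of these steps: allow for as much on a next step of the class. This step's own sum, 58.8 kcal/mol, misses its barrier at B3LYP-D3(BJ)/def2-SVP by 1.2 kcal/mol: more than the allowance; with nothing added the two barriers lie 1.9 kcal/mol apart; this step is itself among the 112 steps counted.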